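The ethyl-substituted furan `CC[c:8]1o[cH:4][cH:2][cH:6]1` carries its ethyl group on C8, next to the ring oxygen, and C4, the other carbon bonded to that oxygen, bears a hydrogen. C2 and C6 complete the five-membered ring, with C6 joined to C8 and C2 joined to C4. The aldehyde `COC(=O)OC[CH:9]=[O:5]` has its carbonyl between C9 and O5, and C9 also bears a methylene arm joined to the carbonate group.

Either end of the furan can bond to either end of the carbonyl, and this is the fork. On the two meta paths the new bonds are C4-C9 and C8-O5, as in `CC[c:8]1o[cH:4][cH:2][cH:6]1.COC(=O)OC[CH:9]=[O:5]>>CC[C@:8]12O[C@H:4]([CH:2]=[CH:6]1)[C@H:9](COC(=O)OC)[O:5]2`. On the two ortho paths they are C8-C9 and C4-O5, as in `CC[c:8]1o[cH:4][cH:2][cH:6]1.COC(=O)OC[CH:9]=[O:5]>>CC[C@:8]12O[C@H:4]([CH:2]=[CH:6]1)[O:5][C@@H:9]2COC(=O)OC`. Each pairing goes by two names, endo and exo, and the products differ in configuration: the endo meta path gives `CC[C@@:8]12[CH:6]=[CH:2][C@@H:4](O1)[C@H:9](COC(=O)OC)[O:5]2` and the exo meta path `CC[C@:8]12[CH:6]=[CH:2][C@H:4](O1)[C@H:9](COC(=O)OC)[O:5]2`, the endo ortho path `CC[C@:8]12[CH:6]=[CH:2][C@H:4]([O:5][C@@H:9]1COC(=O)OC)O2` and the exo ortho path `CC[C@:8]12[CH:6]=[CH:2][C@H:4]([O:5][C@H:9]1COC(=O)OC)O2`. On every path C2-C6 rises to a double bond, C4-C2 and C6-C8 drop to single bonds, and C9-O5 drops to a single bond.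

From the structures the forecaster reasoned that the ring oxygen and the ethyl group would make C8 the site best able to carry positive charge. It reasoned that C4 would hold the larger share of the donor orbital of the furan. The forecaster expected that C9 would act as the electron-poor end of the carbonyl and O5 as the electron-rich end. Matching C4 with C9 and O5 with C8 should give the most favourable pattern of bond formation, so both meta paths should lie below both ortho paths. The arm on C9 would offer little gain from the endo arrangement, and the exo arrangement should keep it away from the furan ring and the ethyl group. The forecaster expected that exo would lie slightly below endo within each pair, and that the gap between meta and ortho would be the larger one.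

Here the level is ωB97M-V/def2-TZVP//B3LYP-D3(BJ)/def2-SVP in the gas phase, energies are told in electronic energy and a barrier is measured from the separated molecules, save where something else is named. The blind forecast that the barriers would rise in the order the exo meta path, the endo meta path, the exo ortho path and the endo ortho path does not hold: in rising order of the barrier in electronic energy above the separated molecules at ωB97M-V/def2-TZVP//B3LYP-D3(BJ)/def2-SVP in the gas phase: the endo meta path, 18.4 kcal/mol, and the exo meta path, 18.9 kcal/mol, about the same; the endo ortho path, 20.7 kcal/mol; the exo ortho path, 23.1 kcal/mol.

In each of the four transition states the reacting atoms form a ring of six atoms. The progress of the new bonds is told in bond orders: bond orders are Wiberg bond orders in the IAO basis, at B3LYP-D3(BJ)/def2-SVP. The optimised endo meta structure has 1.86 Å for C4-C9 and 2.06 Å for C8-O5 at the transition state of the endo meta path, and on average the two forming bonds stand at 51% of their change in bond order. C4-C9 is further along than C8-O5 at the transition state of the endo meta path. The exo meta structure shows 1.86 Å for C4-C9 and 2.05 Å for C8-O5 at the transition state of the exo meta path, and on average the two forming bonds stand at 50% of their change in bond order. C4-C9 is further along than C8-O5 at the transition state of the exo meta path. In the ortho pairing, the endo ortho structure has 1.89 Å for C8-C9 and 1.98 Å for C4-O5 at the transition state of the endo ortho path, and on average the two forming bonds stand at 52% of their change in bond order. The exo ortho structure shows 1.92 Å for C8-C9 and 1.99 Å for C4-O5 at the transition state of the exo ortho path, and on average the two forming bonds stand at 51% of their change in bond order. The transition state is central in all four paths. Across the four structures, in rising order of the synchronicity at the transition state: the endo meta path, 0.73, and the exo meta path, 0.74, about the same; the endo ortho path, 0.81, and the exo ortho path, 0.81, about the same.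

The calculation sets the two meta paths side by side: the barrier in electronic energy above the separated molecules at ωB97M-V/def2-TZVP//B3LYP-D3(BJ)/def2-SVP in the gas phase of the exo meta path and that of the endo meta path lie 0.5 kcal/mol apart, which counts as about the same. The endo meta path and the exo meta path lie too close to name a winner. Within the endo pair, the barrier in electronic energy above the separated molecules at ωB97M-V/def2-TZVP//B3LYP-D3(BJ)/def2-SVP in the gas phase of the endo ortho path lies 2.3 kcal/mol above that of the endo meta path. Between the endo meta and exo ortho paths, the barrier in electronic energy above the separated molecules at ωB97M-V/def2-TZVP//B3LYP-D3(BJ)/def2-SVP in the gas phase of the endo meta path lies 4.7 kcal/mol below that of the exo ortho path. The series spans a range of 4.7 kcal/mol between the lowest and the highest value of the barrier in electronic energy above the separated molecules at ωB97M-V/def2-TZVP//B3LYP-D3(BJ)/def2-SVP in the gas phase in the series.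

For the products of the four paths, in rising order of the reaction energy in electronic energy between the separate, relaxed molecules of the two sides at ωB97M-V/def2-TZVP//B3LYP-D3(BJ)/def2-SVP in the gas phase: the exo meta path, -3.8 kcal/mol, and the endo meta path, -3.7 kcal/mol, about the same; the endo ortho path, -1.5 kcal/mol, and the exo ortho path, -1.5 kcal/mol, about the same. Does the reaction energy go along with the barrier here? Among the four paths, in every pair that differs in both, the lower barrier in electronic energy above the separated molecules at ωB97M-V/def2-TZVP//B3LYP-D3(BJ)/def2-SVP in the gas phase goes with the lower reaction energy between the separate, relaxed molecules of the two sides; in one further pair the barrier differs though the reaction energy does not.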